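`C/[N+:4]([CH2-:9])=[CH:5]/c1ccc(F)cc1.FC(F)(F)[C:8]#[CH:3]>>C[N:4]1[CH2:9][CH:3]=[C:8](C(F)(F)F)[C@H:5]1c1ccc(F)cc1`

`C/[N+:4]([CH2-:9])=[CH:5]/c1ccc([N+](=O)[O-])cc1.FC(F)(F)[C:8]#[CH:3]>>C[N:4]1[CH2:9][CH:3]=[C:8](C(F)(F)F)[C@@H:5]1c1ccc([N+](=O)[O-])cc1`

One class holds both reactions shown: taken from left to right as drawn, either one is a 1,3-dipolar cycloaddition of an azomethine ylide to an alkyne.

The single change between the two structures is the group on the aryl ring attached to C5: a fluorine atom in the 4-fluorophenyl member, a nitro group in the 4-nitrophenyl member. On the left-hand side of each reaction stand two molecules. One is the ylide, in which N4 bears a formal positive charge and is joined to C5 by a double bond and to C9 by a single bond; C9, a methylene end, bears a formal negative charge, and C5 holds the aryl ring. The other is the alkyne, with a triple bond between C3, which bears hydrogen, and C8, which bears the trifluoromethyl group. On the right-hand side of each reaction stands one molecule, whose five-membered ring runs from N4 through C9, C3, C8 and C5 back to N4. This side has two bonds that the left-hand side lacks: C5-C8 and C9-C3. No pair of atoms bonded on the left-hand side stands unbonded on the right-hand side. C8-C3 drops to a double bond, N4 and C5 are joined by a single bond, and the formal charges on N4 and C9 are gone. On both sides the changed group stands at the ring position opposite the ring carbon bonded to C5. That ring carbon is next to C5, an atom whose bonds change, and the group sits further off.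

Structures are not part of the comparison: reactants and products are those optimised at B3LYP-D3(BJ)/def2-SVP for both levels; neither the kind of energy nor the medium changes: each number is an electronic reaction energy in the gas phase; for both members the reaction energy is taken between the separate, relaxed molecules of the two sides, right-hand side less left-hand side; a difference of 1.0 kcal/mol or less is too close to call; above that, the lower reaction energy is the more negative or less positive one.

The 4-fluorophenyl member has a reaction energy of -90.6 kcal/mol at B3LYP-D3(BJ)/def2-SVP, the 4-nitrophenyl member one of -86.4 kcal/mol; the two differ by 4.2 kcal/mol, with the 4-fluorophenyl member the lower.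

Taken at B3LYP-D3(BJ)/def2-TZVP, the reaction energy is -81.6 kcal/mol in the 4-fluorophenyl member's case and -77.4 kcal/mol in the 4-nitrophenyl member's; the difference comes to 4.2 kcal/mol, and the lower value belongs to the 4-fluorophenyl member.

The difference, the 4-nitrophenyl member's reaction energy less the 4-fluorophenyl member's, is itself a reaction energy: that of a formal exchange, the 4-nitrophenyl member's reaction run forwards and the 4-fluorophenyl member's run backwards.

On going from B3LYP-D3(BJ)/def2-SVP to B3LYP-D3(BJ)/def2-TZVP the reaction energy of the 4-fluorophenyl member shifts by +9.0 kcal/mol, the one of the 4-nitrophenyl member by +9.0 kcal/mol; the difference is +4.2 kcal/mol both times: unchanged to the tenth.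

In this class, where 545 pairs of 374 reactions are counted, 0.5 kcal/mol is the median size of a difference's change, 7.3 kcal/mol that of a reaction energy's shift; in eight pairs out of ten the change is 0.9 kcal/mol or less; for the 468 pairs that can be ranked at B3LYP-D3(BJ)/def2-SVP, the ranking at B3LYP-D3(BJ)/def2-TZVP is the same in 448, reversed in none and too close to call in 20; this pair is part of that count.

In the case of one more pair from this class, the difference at B3LYP-D3(BJ)/def2-SVP is kept as the estimate at B3LYP-D3(BJ)/def2-TZVP, with 0.9 kcal/mol either way covering eight cases out of ten; the lower member stays the lower in 448 of 468 pairs that can be ranked; one reaction energy alone shifts by 7.3 kcal/mol in the median, at least double the 0.5 kcal/mol of a difference; the accuracy of either level is not what these counts test.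

The rule holds exactly here: the difference is the same to the tenth at both settings; at B3LYP-D3(BJ)/def2-SVP as at B3LYP-D3(BJ)/def2-TZVP, the lower reaction energy belongs to the 4-fluorophenyl member.

How often such an estimate holds was counted on some computed cases of the class; for further cases it may hold less often.

On the same geometries the more reliable ωB97M-V/def2-TZVP gives reaction energies of -94.2 kcal/mol for the 4-fluorophenyl member and -91.1 kcal/mol for the 4-nitrophenyl member.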